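`COC(=O)[c:9]1oc(=O)[cH:7][cH:1][cH:6]1.CO[C:4]#[C:8]C`

C7-C8 and C9-C4 are the two bonds to be made in `COC(=O)[c:9]1oc(=O)[cH:7][cH:1][cH:6]1.CO[C:4]#[C:8]C>>COC(=O)[C@@:9]12OC(=O)[C@@H:7]([CH:1]=[CH:6]1)[C:8](C)=[C:4]2OC`, and the drawing marks no bond as broken outright.

Which atoms carry these bonds? The pyrone ring of `COC(=O)[c:9]1[cH:6][cH:1][cH:7]c(=O)o1` has six atoms. C9 in that ring carries the ester group and the ring oxygen, and C7 stands next to the ring carbonyl carbon. C6 and C1 lie between them on the other side of the ring. C4 and C8 are the two alkyne carbons of `C[C:8]#[C:4]OC`: C4 bears the methoxy group and C8 bears the methyl group. The drawing joins C8 to C7 and C4 to C9.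

What becomes of the bonds between these atoms? In the product `COC(=O)[C@:9]12[CH:6]=[CH:1][C@H:7](C(=O)O1)[C:8](C)=[C:4]2OC`, C1-C6 gains double-bond character, C7-C1 drops to a single bond and C6-C9 drops to a single bond. C8-C4, a triple bond in the alkyne, stands as a double bond in the product. The ring oxygen and the carbonyl carbon remain as a bridge between C7 and C9.

The step drawn here, read from left to right, is a Diels-Alder reaction of a 2-pyrone with an alkyne.

How high is the climb from the two separate partners to the saddle point? What follows is electronic energy at ωB97M-V/def2-TZVP on geometries from B3LYP-D3(BJ)/def2-SVP in the gas phase wherever nothing else is named, with each barrier counted from the separated molecules. For this step, the calculation finds a 21.6 kcal/mol barrier in electronic energy above the separated molecules at ωB97M-V/def2-TZVP//B3LYP-D3(BJ)/def2-SVP in the gas phase.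

Does that height stay put when the energy of the same structures is taken in other ways? On the geometries optimised at B3LYP-D3(BJ)/def2-SVP, the saddle point's and those of the minima on both sides, the barrier in electronic energy above the separated molecules in the gas phase comes to 17.9 kcal/mol at B3LYP-D3(BJ)/def2-SVP, 28.5 kcal/mol at B3LYP/6-31G(d), 24.0 kcal/mol at ωB97X-D/6-311+G(d,p), 25.9 kcal/mol at ωB97X-D/def2-TZVP and 21.6 kcal/mol at ωB97M-V/def2-TZVP. Each of these can also be set against the energy from the method that produced the structures. Going from B3LYP-D3(BJ)/def2-SVP to B3LYP/6-31G(d)//B3LYP-D3(BJ)/def2-SVP, in electronic energy in the gas phase, raises the barrier, counted from the separated molecules, by 10.6 kcal/mol. In the same comparison, going from B3LYP-D3(BJ)/def2-SVP to ωB97X-D/6-311+G(d,p)//B3LYP-D3(BJ)/def2-SVP, in electronic energy in the gas phase, raises the barrier, counted from the separated molecules, by 6.1 kcal/mol. Then, going from B3LYP-D3(BJ)/def2-SVP to ωB97X-D/def2-TZVP//B3LYP-D3(BJ)/def2-SVP, in electronic energy in the gas phase, raises the barrier, counted from the separated molecules, by 8.0 kcal/mol.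

What happens to the height once a surrounding continuum enters the calculation? Going from the gas phase to a conductor-like polarizable continuum model of acetonitrile at B3LYP-D3(BJ)/def2-SVP, in electronic energy, moves the barrier, counted from the separated molecules, by 1.0 kcal/mol, which counts as about the same. With a second model of that liquid, going from the gas phase to the SMD (solvation model based on density) continuum model of acetonitrile at B3LYP-D3(BJ)/def2-SVP, in electronic energy, raises the barrier, counted from the separated molecules, by 1.2 kcal/mol. A second liquid comes next, and going from the gas phase to a conductor-like polarizable continuum model of toluene at B3LYP-D3(BJ)/def2-SVP, in electronic energy, moves the barrier, counted from the separated molecules, by 0.6 kcal/mol, which counts as about the same. Finally, going from the gas phase to the SMD (solvation model based on density) continuum model of toluene at B3LYP-D3(BJ)/def2-SVP, in electronic energy, raises the barrier, counted from the separated molecules, by 1.1 kcal/mol.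

Where does the step lead once both new bonds stand in the bridged product?

The calculation gives a reaction energy in electronic energy between the minima at the two ends of the path at B3LYP-D3(BJ)/def2-SVP in the gas phase that comes to -28.3 kcal/mol.

The step has a reaction energy in electronic energy between the minima at the two ends of the path at ωB97M-V/def2-TZVP//B3LYP-D3(BJ)/def2-SVP in the gas phase that comes to -35.3 kcal/mol.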